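Student: How high is the barrier of this step, and how much does that number depend on the level of theory?

Tutor: Let's begin with the bonds. Two bonds have to be made in `C/[CH:1]=[N+:5](/C)[O-:6].C[C:2](C1OCCO1)=[CH2:9]>>C[C@H:1]1[N:5](C)[O:6][C@@:2](C)(C2OCCO2)[CH2:9]1`: C1-C9 and O6-C2. Two drawn double bonds give way as well: C1-N5 drops to a single bond, and C9-C2 drops to a single bond.

As drawn, from left to right, this step is a 1,3-dipolar cycloaddition of a nitrone to an alkene.

Now read the partners. In the first molecule, C1 carries a methyl group and a hydrogen, N5 carries a methyl group and the formal positive charge, and O6 carries the formal negative charge. In the second, C9 is a methylene end, while C2 bears a methyl group and a ring with two oxygen atoms. The drawn product is neutral at N5 and O6, and it holds a new five-membered ring made of C1, N5, O6, C2 and C9.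

The saddle point between these two sides has the endo shape. It and the minima on both sides were optimised at B3LYP-D3(BJ)/def2-SVP, and each other level is a single point on those structures. That leaves three questions. How high is the barrier at each level? Where does the product lie at each level? How far does each single point stand from the geometry's own level?

Barriers come first. For all that follows, unless something else is named, an energy here is an electronic energy at B3LYP-D3(BJ)/def2-SVP in the gas phase and a barrier is counted from the separated molecules. The optimising level itself yields a 7.5 kcal/mol barrier above the separated molecules, in electronic energy at B3LYP-D3(BJ)/def2-SVP in the gas phase.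

The first single point has a 15.5 kcal/mol barrier above the separated molecules, in electronic energy at M06-2X/def2-TZVP//B3LYP-D3(BJ)/def2-SVP in the gas phase.

The second comes to a 12.9 kcal/mol barrier above the separated molecules, in electronic energy at PBE0-D3(BJ)/def2-TZVP//B3LYP-D3(BJ)/def2-SVP in the gas phase.

The third puts the saddle point at a 16.6 kcal/mol barrier above the separated molecules, in electronic energy at ωB97X-D/def2-TZVP//B3LYP-D3(BJ)/def2-SVP in the gas phase.

Now look at the product side of the path. The calculation arrives at a reaction energy that comes to -33.8 kcal/mol between the separate, relaxed molecules of the two sides, in electronic energy at B3LYP-D3(BJ)/def2-SVP in the gas phase.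

The first single point gives a reaction energy that comes to -34.5 kcal/mol between the separate, relaxed molecules of the two sides, in electronic energy at M06-2X/def2-TZVP//B3LYP-D3(BJ)/def2-SVP in the gas phase.

From the second comes a reaction energy that comes to -33.4 kcal/mol between the separate, relaxed molecules of the two sides, in electronic energy at PBE0-D3(BJ)/def2-TZVP//B3LYP-D3(BJ)/def2-SVP in the gas phase.

The third has a reaction energy that comes to -32.6 kcal/mol between the separate, relaxed molecules of the two sides, in electronic energy at ωB97X-D/def2-TZVP//B3LYP-D3(BJ)/def2-SVP in the gas phase.

Last, set each barrier against the optimising level, in the same order.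

With B3LYP-D3(BJ)/def2-SVP as the reference, M06-2X/def2-TZVP//B3LYP-D3(BJ)/def2-SVP gives a barrier, counted from the separated molecules, that is 8.0 kcal/mol higher, in electronic energy in the gas phase.

Then comes the second single point: with B3LYP-D3(BJ)/def2-SVP as the reference, PBE0-D3(BJ)/def2-TZVP//B3LYP-D3(BJ)/def2-SVP gives a barrier, counted from the separated molecules, that is 5.4 kcal/mol higher, in electronic energy in the gas phase.

And for the third, with B3LYP-D3(BJ)/def2-SVP as the reference, ωB97X-D/def2-TZVP//B3LYP-D3(BJ)/def2-SVP gives a barrier, counted from the separated molecules, that is 9.1 kcal/mol higher, in electronic energy in the gas phase.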